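3-cyanophenyl member: `N#Cc1cccc([CH:5]2[CH2:7][C:6](=O)[CH2:3]2)c1>>N#Cc1cccc([CH:5]=[CH2:3])c1.O=[C:6]=[CH2:7]`

Bromo member: `O=[C:6]1[CH2:7][CH:5](Br)[CH2:3]1>>O=[C:6]=[CH2:7].Br[CH:5]=[CH2:3]`

The two reactions shown share their class: either one, taken from left to right as drawn, is a [2+2] cycloreversion of a cyclobutanone to a ketene and an alkene.

A single change separates the two structures: the group on C5 is a 3-cyanophenyl group in the 3-cyanophenyl member and a bromine atom in the bromo member. Each left-hand side is one molecule, a cyclobutanone with a ring of four carbons. Read round that ring, C5 is bonded to C7, C7 to C6, C6 to C3, and C3 back to C5; C6 is the carbonyl carbon. Each right-hand side is two molecules: the same ketene, made up of C6, C7 and the oxygen on C6, and an alkene made up of C5 and C3. Both members lose the same two ring bonds: C7-C5 breaks, and C3-C6 breaks. The right-hand side has two double bonds that the left-hand side lacks: C5-C3 rises to a double bond, and C7-C6 rises to a double bond. The changed group stands directly on C5, one of the atoms whose bonds change, on both sides of each reaction: on a ring carbon of the cyclobutanone on the left, on a carbon of the alkene on the right. The 3-cyanophenyl group is attached to C5 through a carbon of its phenyl ring, and the bromine atom is attached to C5 itself.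

Reactants and products keep the structures optimised at B3LYP-D3(BJ)/def2-SVP, where their harmonic frequencies are computed as well; a reaction energy is, for both members, the difference between the separate, relaxed molecules of the two sides, left-hand side subtracted from right-hand side; only the kind of energy changes; level and medium stay B3LYP-D3(BJ)/def2-SVP and the gas phase; a difference of 1.0 kcal/mol or less is too close to call; above that, the lower reaction energy is the more negative or less positive one; the conditions behind a free energy are an ideal gas at 1 atm for each molecule, and 298.15 K; both reactions split one molecule into two; the entropy gained with the new free motion enters only the free energy, with a minus sign.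

Taken in electronic energy, the reaction energy is 23.6 kcal/mol in the 3-cyanophenyl member's case and 27.7 kcal/mol in the bromo member's; the 3-cyanophenyl member's reaction energy is the lower of the two, by 4.1 kcal/mol.

In free energy the reaction energy of the 3-cyanophenyl member is 7.4 kcal/mol and that of the bromo member 11.5 kcal/mol: a difference of 4.1 kcal/mol, and the 3-cyanophenyl member lies lower.

On paper, the bromo member's reaction forwards and the 3-cyanophenyl member's backwards add up to an exchange, whose energy is the bromo member's reaction energy less the 3-cyanophenyl member's.

The step from electronic energy to free energy changes the reaction energy of the 3-cyanophenyl member by -16.2 kcal/mol and that of the bromo member by -16.2 kcal/mol; the difference is +4.1 kcal/mol both times: unchanged to the tenth.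

In this class, where 49 pairs of 48 reactions are counted, one reaction energy shifts by 16.2 kcal/mol and a pair's difference by 0.4 kcal/mol (median sizes); in eight pairs out of ten the difference changes by 0.7 kcal/mol at most; for the 38 pairs that can be ranked in electronic energy, the ranking in free energy is the same in 38, reversed in none and too close to call in none; this pair is part of that count.

Looking ahead to the next pair of this class, no correction is applied: the difference in electronic energy is taken over in free energy, and eight times out of ten that misses by 0.7 kcal/mol or less; the lower member stays the lower in 38 of 38 pairs that can be ranked; for a single reaction energy the median shift is 16.2 kcal/mol, two times the difference's 0.4 kcal/mol or more; agreement between the two settings is counted; the accuracy of the harmonic treatment is a separate matter.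

In this pair the difference is the same to the tenth at both settings, within the rule's 0.7 kcal/mol; and the 3-cyanophenyl member keeps the lower reaction energy from electronic energy to free energy.

How often such an estimate holds was counted on some computed cases of the class; for further cases it may hold less often.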